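As drawn, `[N-:5]=[N+:9]=[O:2].Fc1cc(F)cc(C[C:6]#[CH:3])c1>>Fc1cc(F)cc(C[c:6]2[o:2][n:9][n:5][cH:3]2)c1` places a methylene group on C6 of the alkyne and a lone hydrogen on C3, while the other partner is an unbranched chain of N5, N9 and O2 that carries no substituent.

The step drawn here, read from left to right, is a 1,3-dipolar cycloaddition of nitrous oxide to an alkyne.

The alkyne `[CH:3]#[C:6]Cc1cc(F)cc(F)c1` is terminal: C3 is its end carbon, and C6 links the triple bond through the methylene group to a phenyl ring with two fluorine atoms, each meta to that methylene group. In `[N-:5]=[N+:9]=[O:2]` the formal negative charge stands on N5, an end atom, and the formal positive charge on N9, the central atom, with O2 at the other end. Two bonds form: O2-C6 joins the oxygen end to the substituted alkyne carbon, and N5-C3 joins the nitrogen end to the carbon that bears hydrogen. C6-C3, a triple bond in the alkyne, becomes a bond of the new ring, and O2-N9 drops to a single bond. The product `Fc1cc(F)cc(C[c:6]2[cH:3][n:5][n:9][o:2]2)c1` holds a new five-membered ring, in which C6 bears O2 and the methylene group, and C3 bears N5 and its hydrogen.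

The geometries come from B3LYP-D3(BJ)/def2-SVP; the barriers, electronic energies in the gas phase, count from the separated molecules. The barrier of this step: 22.7 kcal/mol at B3LYP-D3(BJ)/def2-SVP; 26.0 kcal/mol at B3LYP-D3(BJ)/def2-TZVP; the move, +3.3 kcal/mol. The moves of 119 steps computed alike in its class have the median +3.2 kcal/mol; eight of ten moves range from +2.9 kcal/mol to +3.5 kcal/mol: this step lies inside that span. For a next step computed alike, put the B3LYP-D3(BJ)/def2-TZVP barrier at the B3LYP-D3(BJ)/def2-SVP barrier plus the class's median, allowance 0.3 kcal/mol: the sum lay that near in eight of ten or more of the steps counted. Left as they are, this step's two barriers are 3.3 kcal/mol apart; after the median is added the sum, 25.9 kcal/mol, stands 0.1 kcal/mol away, within the allowance. This step is itself among the 119 steps counted.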